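Begin with the groups in `[CH2:5]=[CH:1][CH2:4][C@H:6](C)[C:9](=[CH2:8])Cl`: C6 carries a methyl group and its neighbour C9 carries a chlorine atom, while C4 is a methylene group joined to C6. C5 and C8 are the methylene ends of the two double bonds. Here is the whole step as drawn: `C[C@@H:6]([CH2:4][CH:1]=[CH2:5])[C:9](Cl)=[CH2:8]>>C/[CH:6]=[C:9](/Cl)[CH2:8][CH2:5][CH:1]=[CH2:4]`.

As drawn, from left to right, this step is a Cope rearrangement.

Which bonds change? You can read that off the drawing. C5-C8 forms and C4-C6 breaks. C1-C4 rises to a double bond, and so does C6-C9. C5-C1 and C9-C8 each drop to a single bond.

What would you expect from these structures alone? The forecaster pictured one pericyclic event with one transition state, and it expected no intermediate. The forecaster reasoned that the methyl group on C6 should make the breaking side more willing. It reasoned that the chlorine on C9 should tighten the forming side. These two pulls were expected to oppose each other, so the two bond changes should stay in step. The forecaster argued that both groups should bring the barrier below that of the bare hexadiene. The forecaster judged that the trisubstituted alkene of the product should make the step exothermic, and it concluded that the transition state should come early.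

Now follow the path. What follows is electronic energy at B3LYP-D3(BJ)/def2-SVP in the gas phase, with each barrier counted from the minimum at the reactant end of the path, wherever nothing else is named. The charges are IAO charges and the bond orders are of Wiberg's kind, in the IAO basis. Keep your eye on C5-C8 and C4-C6: at 25% of the stretch of the path in which the bonds change, the electronic energy at B3LYP-D3(BJ)/def2-SVP in the gas phase is 20.9 kcal/mol above the minimum at the reactant end of the path, with C5-C8 at 2.29 Å (bond order 0.18), C4-C6 at 1.76 Å (0.81).

Where does the transition state lie? The transition state lies at 50% of the stretch of the path in which the bonds change. At the saddle point the reacting atoms form a ring of six atoms, a chair.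

How high is it? The calculation gives a 35.7 kcal/mol barrier at ωB97M-V/def2-TZVP//B3LYP-D3(BJ)/def2-SVP in the gas phase, in electronic energy, above the minimum at the reactant end of the path. Beside it stands a 30.4 kcal/mol barrier at B3LYP-D3(BJ)/def2-SVP in the gas phase, in electronic energy, above the minimum at the reactant end of the path. The blind forecast of 30.0 kcal/mol for the barrier in electronic energy above the minimum at the reactant end of the path at B3LYP-D3(BJ)/def2-SVP in the gas phase proved 0.4 kcal/mol too low, which counts as a hit.

On the position of the saddle point, the blind forecast that the transition state would be early does not hold: at the transition state the two forming and breaking bonds stand, on average, at 50% of their change in bond order; under 40% counts as early and over 60% as late, so it is central; the per cent of the stretch measures something else, the place on the way. The blind forecast that the path would run in one stage holds: the path runs in one stage.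

Now take C5-C8 and C4-C6 over the whole stretch. C5-C8 reaches half of its change at 50% of the stretch of the path in which the bonds change, and C4-C6 reaches half of its change at 51% of that stretch. As to the sequence, the blind forecast that the two bonds would change together along the path is left without a verdict here.

Then read C5-C8 and C4-C6 once more: at 96% of the stretch of the path in which the bonds change, the electronic energy at B3LYP-D3(BJ)/def2-SVP in the gas phase is 10.6 kcal/mol above the minimum at the reactant end of the path, with C5-C8 at 1.60 Å (bond order 0.93), C4-C6 at 2.52 Å (0.07). The path goes on beyond the point at 96% of that stretch: the energy there is still 12.5 kcal/mol above the minimum at the product end of the path. The step has a reaction energy of -1.9 kcal/mol at B3LYP-D3(BJ)/def2-SVP in the gas phase, in electronic energy, between the minima at the two ends of the path.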